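Which bonds change in `C[C:9](C(=O)C[CH2:4]N)=[O:5]>>C[C:9]1([OH:5])C(=O)C[CH:4]1N`, and how high is the barrier of this step? The class of this step gathers steps that start from one molecule, drawn from two public data sets and recomputed at one level, in each of which, as here, a carbon-carbon bond forms, a hydrogen-oxygen bond forms, a carbon-hydrogen bond breaks and a carbon-oxygen double bond becomes a single bond. The sorting looks at the changing bonds and at which of them share an atom, at nothing beyond in the molecule; the members hold up to 10 non-hydrogen atoms.

The answer starts from the groups on the reacting atoms of the reactant, `C[C:9](=[O:5])C(=O)C[CH2:4]N`, an open chain with two adjacent ketone groups and an amino group at one end. C9 is a ketone carbon: it carries a methyl group and the doubly bonded oxygen O5, and its third neighbour is the second ketone carbon. C4 is the methylene carbon at the amino end of the chain: it carries the amino group and two hydrogens, one of them H4, and its remaining neighbour is a further methylene group, which links it to the second ketone carbon. Two carbon atoms thus lie between C9 and C4. All the reacting atoms belong to this one molecule. C4-C9 forms, between the carbon with the amino group and the carbon with the methyl group. C4-H4 breaks and O5-H4 forms in the same step, and C9-O5 drops to a single bond. At the saddle point the reacting atoms C4, C9, O5 and H4 form a ring of four atoms.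

The product, `C[C:9]1([OH:5])C(=O)C[CH:4]1N`, holds a new ring of four carbon atoms: C9 now bears a hydroxyl group beside its methyl group, and C4 bears the amino group and one hydrogen.

Both barriers count from the minimum at the reactant end of the path, at B3LYP-D3(BJ)/def2-SVP, with geometries and harmonic frequencies of that level, as an ideal gas at 298.15 K and 1 atm; in this class one molecule passes through the saddle point. From electronic to Gibbs free energy a barrier adds three changes: zero-point energy, thermal enthalpy, and entropy times minus the temperature. This step's barrier goes from 89.7 kcal/mol in electronic energy to 86.5 kcal/mol in free energy: by -3.2 kcal/mol. 96 steps counted for the class: a median correction of -2.3 kcal/mol, four in five between -3.3 kcal/mol and -1.1 kcal/mol; this step's correction lies inside that range. On a further step of the class take 2.3 kcal/mol off the electronic barrier and keep a margin of 1.2 kcal/mol: that held in at least four of five counted steps. 89.7 kcal/mol less 2.3 kcal/mol leaves 87.4 kcal/mol; computed: 86.5 kcal/mol; the gap, 0.9 kcal/mol, lies inside the margin.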